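Notes to self on a pair of ring openings. Reading the drawn structures comes before anything else. The methyl member is `C[c:3]1[cH:9][n:4][n:5][nH:6]1>>[H]/[N:6]=[C:3](\C)[CH-:9][N+:4]#[N:5]` and the ethynyl member is `C#C[c:3]1[cH:9][n:4][n:5][nH:6]1>>[H]/[N:6]=[C:3](\C#C)[CH-:9][N+:4]#[N:5]`. Each reactant is a five-membered ring holding three nitrogens and two carbons. In it N6 carries a hydrogen and is bonded to both C3 and N5. C9 carries a hydrogen and sits between C3 and N4. The group that varies is on C3. C3 keeps all its neighbours, and it is bonded to N6, one atom of the bond that breaks. In the product the ring is open: N5-N6 breaks, N6 is drawn as an imine nitrogen on C3, C9 is drawn with a negative formal charge, and N4 is drawn with a positive one and a triple bond to N5. Everything apart from the group on C3 is drawn identically in the two members.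

What would one say from the structures alone? The forecaster reasoned that a methyl group would act about equally on ring and open chain, with little net effect on the barrier. The forecaster argued that an ethynyl group would conjugate with the charge-separated open chain and spread its charge further, but was mistaken about the charge: the group sits on C3, the middle carbon of the aza-allyl unit C9-C3-N6, so the negative charge cannot delocalise into it. The forecaster thought that the closed ring would respond less to such a group than the open form and the transition state would. The ethynyl member was therefore expected to have the lower barrier, by a clear but not large margin, since the forecaster judged ethynyl to be only a weak acceptor.

Convention for the energies: barriers are counted from the reactant as the data set optimised it; unless something else is named they are given in electronic energy, in the gas phase, at ωB97X-D3/def2-TZVP. The energies at ωB97X-D3/def2-TZVP are those of the data set of Grambow, Pattanaik and Green; the set checked for each saddle point that the motion of the imaginary mode fits the bonds that change and reports no path followed down from any of them; bond orders, charges and any energy named at B3LYP-D3(BJ)/def2-SVP are ours, on the data set's geometries. On which member sits where: the blind forecast that the ethynyl member would have the lower barrier does not hold: the barrier in electronic energy at ωB97X-D3/def2-TZVP in the gas phase (above the reactant as the data set optimised it) for the ethynyl member, 36.0 kcal/mol, is higher than that for the methyl member, 34.3 kcal/mol. Stated as a difference, the barrier in electronic energy at ωB97X-D3/def2-TZVP in the gas phase (above the reactant as the data set optimised it) of the ethynyl member lies 1.7 kcal/mol above that of the methyl member. The size of the gap: the blind forecast of 1.5 kcal/mol for the gap by which the ethynyl member would lie below the other, both barriers taken in electronic energy at ωB97X-D3/def2-TZVP in the gas phase (above the reactant as the data set optimised it), came out 3.2 kcal/mol too large.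

Now the two saddle points side by side. Position comes up before the charges: the transition state is late in both members. For the charges, by bond order is meant the Wiberg bond order in the IAO basis, by charge the IAO charge, at B3LYP-D3(BJ)/def2-SVP on the data set's geometries. The breaking bond has N6 on the side of the varied group. The calculation puts -0.43 e on N6 at the transition state of the methyl member, and -0.41 e on N6 at the transition state of the ethynyl member. The other atom of that bond is N5, and there the charge on N5 at the transition state of the methyl member, -0.03 e, and that at the transition state of the ethynyl member, -0.02 e, are about the same. Last thing to write down is the product side of each step: the reaction energy in electronic energy at ωB97X-D3/def2-TZVP in the gas phase (between the two sides as the data set optimised them) for the methyl member, 23.2 kcal/mol, is lower than that for the ethynyl member, 24.6 kcal/mol.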